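Which bonds have to be made and broken in `CC[CH:4]=[C:3]=O.C1C[CH:7]=[CH:2]O1>>CC[C@H:4]1[C:3](=O)[C@@H:7]2CCO[C@H:2]12`, and what barrier does the calculation give for this step?

The step drawn here, read from left to right, is a [2+2] cycloaddition of a ketene with an alkene to a cyclobutanone.

C4-C2 and C3-C7 are the two bonds that form. No bond breaks: C4-C3 drops to a single bond, and C7-C2 drops to a single bond. In the ketene, C3 stands between C4 and the oxygen, double-bonded to both, and C4 carries an ethyl group and one hydrogen. The other molecule is a five-membered cyclic enol ether, whose double bond joins C2 and C7. C2 is bonded to the ring oxygen and carries one hydrogen; C7 is bonded to a ring methylene group and carries one hydrogen. The product is bicyclic: its four-membered ring shares C2 and C7 with the five-membered ring of the ether. C3 is the ketone carbon, flanked by C4 and C7, and the ring oxygen stands on C2, which is bonded to the ethyl-bearing C4. C4, C7 and C2 are drawn as stereocentres in the product.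

Barriers are heights above the separated molecules; the geometries are those optimised in the gas phase, and a solvent model enters by single-point energies on them; one level serves throughout, B3LYP-D3(BJ)/def2-SVP, and the energies are electronic. The barrier of this step is 11.6 kcal/mol in the gas phase, 6.1 kcal/mol in a conductor-like polarizable continuum model of acetonitrile: a change of -5.5 kcal/mol. Across the 72 steps counted in this class, a median shift of -3.5 kcal/mol is found, and a span of -5.8 kcal/mol to -1.8 kcal/mol for eight of ten; this step is one of the counted; it lies within that span. Should a further step of the class come up, take 3.5 kcal/mol off its barrier in the gas phase to estimate the one in the conductor-like model of acetonitrile, in most cases within 2.3 kcal/mol, the farthest that the span runs from its median; the margin takes up the spread of the shift: how near a continuum model comes to a real solvent is another matter; more than half of the median shift is margin here (2.3 kcal/mol of 3.5 kcal/mol): the direction carries to a further step, the size much less so. With this step's own numbers the rule reads 11.6 kcal/mol less 3.5 kcal/mol, or 8.1 kcal/mol; the barrier computed in the conductor-like model of acetonitrile is 6.1 kcal/mol, so that 2.0 kcal/mol lies between the two, inside the margin; without the 3.5 kcal/mol of the rule the gap is 5.5 kcal/mol.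

How often such an estimate holds was counted on some computed cases of the class; for further cases it may hold less often.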